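The bonds to be made and broken are marked by atom labels on the reaction `FC(F)c1cccc[n:3]1.C[C:8](=[O:2])[O:7][OH:9]>>FC(F)c1cccc[n+:3]1[O-:9].C[C:8]([OH:2])=[O:7]`. The step drawn here, read from left to right, is an oxidation of a pyridine at nitrogen to its N-oxide by a peracid. N3-O9 and H9-O2 form, while O9-H9 and O9-O7 break. The pyridine `FC(F)c1cccc[n:3]1` is a six-membered ring with N3 as its one nitrogen; N3 bears no hydrogen and no substituent, and the ring carbon beside it carries a difluoromethyl group. The peracid `C[C:8](=[O:2])[O:7][OH:9]` is peracetic acid: C8 bears a methyl group, a double bond to O2 and a single bond to O7, and the chain runs on from O7 to O9 and ends at H9. O9 passes from O7 to N3, and H9 passes from O9 to O2. O7-C8 rises to a double bond and C8-O2 drops to a single bond. In the N-oxide `[O-:9][n+:3]1ccccc1C(F)F`, N3 has a formal positive charge and O9, bound to no other atom, a formal negative charge. The second product, `C[C:8](=[O:7])[OH:2]`, is acetic acid, with the former H9 on O2. No structure was relaxed in a solvent model: each such model acts on the gas-phase geometries as they are; every barrier is taken from the separated molecules; barriers are told in electronic energy, at B3LYP-D3(BJ)/def2-SVP. For this step the calculation gives a barrier of 13.6 kcal/mol in the gas phase and of 11.5 kcal/mol in a conductor-like polarizable continuum model of toluene, and the shift is -2.1 kcal/mol. Among the steps counted for the class, 57 in all, eight of ten shifts lie from -2.8 kcal/mol to -1.7 kcal/mol, around a median of -2.4 kcal/mol; this step, itself counted, lies within that span. When a further step of the class is taken up, the barrier in the conductor-like model of toluene is estimated as the one in the gas phase less 2.4 kcal/mol; that estimate has a margin of 0.7 kcal/mol, the span's greatest distance from the median; no error of a continuum model is in that margin, only the spread of the shift. Worked through for this step, 13.6 kcal/mol less 2.4 kcal/mol equals 11.2 kcal/mol; the calculation in the conductor-like model of toluene gives 11.5 kcal/mol, and that leaves 0.3 kcal/mol, inside the margin; had nothing been taken off, 2.1 kcal/mol would lie between the two. This step's gas-phase barrier is better taken from ωB97M-V/def2-TZVP, which on the same geometries gives 24.7 kcal/mol.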